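Bonds to make and break in `COC(=O)C[C:5](CC(=O)OC)=[CH:7][CH2:3][N:4]=[N+:8]=[N-:2]>>COC(=O)C[C:5](CC(=O)OC)([CH:7]=[CH2:3])[N:2]=[N+:8]=[N-:4]`: N2-C5 forms, N4-C3 breaks. The step drawn here, read from left to right, is a [3,3]-sigmatropic shift of an allylic azide (Winstein rearrangement).

The reactant is an open chain with a single carbon-carbon double bond, C5-C7, and an azide group on the allylic carbon. C5 carries no hydrogen: beside C7 it bears two identical arms, each a methylene joined to a methyl ester group. C7 bears one hydrogen and links C5 to C3. C3 is a methylene carbon bonded to N4. The azide chain runs N4, N8, N2, drawn with double bonds along it, a formal plus charge on the central N8 and a formal minus charge on the terminal N2. The new bond has to join N2, the free end of the azide, to C5, the other end of the allyl unit C3, C7, C5.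

In the product, C5 is a saturated carbon with four substituents and no hydrogen: the azide through N2, the two ester arms and C7. Its two arms are identical, so C5 is no stereocentre. C3-C7 rises to a double bond and C7-C5 drops to a single bond, which makes C7 and C3 a vinyl group on C5, with C3 as its terminal methylene. N4 is now the terminal nitrogen of the azide and carries the formal minus charge.

Counted from the reactant at its lowest located minimum: electronic energies, gas phase, geometries from B3LYP-D3(BJ)/def2-SVP throughout. Between B3LYP-D3(BJ)/def2-SVP and B3LYP-D3(BJ)/def2-TZVP this step's barrier moves by -2.8 kcal/mol: from 25.1 kcal/mol to 22.3 kcal/mol. The class's own record, 71 steps computed alike: a median move of -2.2 kcal/mol, eight of ten from -2.6 kcal/mol to -1.6 kcal/mol: this step lies under the lower end of that span. The rule to carry over to a next step of this class computed alike: barrier at B3LYP-D3(BJ)/def2-SVP plus the class's median gives the barrier at B3LYP-D3(BJ)/def2-TZVP, within 0.6 kcal/mol for eight of ten or more of the steps counted. With nothing added this step's barriers at B3LYP-D3(BJ)/def2-SVP and at B3LYP-D3(BJ)/def2-TZVP lie 2.8 kcal/mol apart; adding the median gives 22.9 kcal/mol and leaves 0.6 kcal/mol: within the allowance; that allowance is the span's longer side from the median: a step can lie beyond the end nearer the median and within the allowance. This step does not belong to the 71 steps counted.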